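Start with the groups at the reacting atoms, in the step as drawn: `Cl[C:2]([CH:7]=[C:5]=[O:6])=[O:1].CC(C)[C:4](C)=[O:9]>>CC(C)[C@:4]1(C)[O:1][C:2](Cl)=[CH:7][C:5](=[O:6])[O:9]1`. The step drawn here, read from left to right, is a [4+2] cycloaddition of an alpha-oxoketene with a carbonyl compound to a 1,3-dioxin-4-one.

What is each molecule? On the left stands `[O:6]=[C:5]=[CH:7][C:2](=[O:1])Cl`: its ketene unit ends in C5 and O6, and the carbon C7 links that unit to C2, an acid chloride carbon with its carbonyl oxygen O1. Beside it stands `C[C:4](=[O:9])C(C)C`, a ketone whose carbonyl carbon C4 bears a methyl group and an isopropyl group, with O9 as its carbonyl oxygen. On the right stands one molecule, `CC(C)[C@@]1(C)OC(=O)C=C(Cl)O1`, a six-membered ring with two oxygens in it.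

Which bonds are new? Two bonds form: O1-C4 joins the acid chloride oxygen to the ketone carbon, and C5-O9 joins the ketene carbon to the ketone oxygen. Which are gone? No pair of bonded atoms comes apart altogether; what the drawing loses are double bonds. C4-O9 drops to a single bond, O1-C2 drops to a single bond, and C7-C5 drops to a single bond. C2-C7 rises to a double bond, and the chlorine on C2 now stands on that double bond. And C4 on the right? It has four different groups on it, and the drawing gives it one configuration.

Each reaction energy is the difference between the separate, relaxed molecules of the two sides: what the product side has, less what the reactant side has; everything here is at B3LYP-D3(BJ)/def2-SVP in the gas phase, the geometries and harmonic frequencies too; throughout this class two molecules become one. This step has an electronic reaction energy of -20.2 kcal/mol; with zero-point energy it stands at -15.5 kcal/mol: a correction of +4.7 kcal/mol. Zero-point energy is what vibrations hold even at absolute zero; one molecule made from two has more vibrations than the two had together. Over 22,029 computed steps of every class in which two molecules become one (up to 28 non-hydrogen atoms), the corrections have their median at +4.5 kcal/mol; +3.4 kcal/mol to +5.6 kcal/mol holds four in five; where no class is known, add 4.5 kcal/mol to the electronic reaction energy and keep a margin of 1.1 kcal/mol. That count is mostly of cycloadditions, though, and a whole class of any kind can lie outside its margin. Within the class, over 473 counted steps, the correction has its median at +5.1 kcal/mol; +4.4 kcal/mol to +6.4 kcal/mol holds four of five; the step told here stands inside that range. To estimate the reaction energy with zero-point energy of a further step of this class, add 5.1 kcal/mol to its electronic reaction energy and allow 1.3 kcal/mol, that range's farthest reach from its median; it is the correction's spread that the margin measures: how accurate the reaction energy is at this level is another matter. For this step the count of molecules alone leads to -15.7 kcal/mol, the calculation to -15.5 kcal/mol: a gap of 0.2 kcal/mol, inside the count's margin of 1.1 kcal/mol. With the class known, -20.2 kcal/mol plus 5.1 kcal/mol comes to -15.1 kcal/mol, which leaves 0.4 kcal/mol to the computed -15.5 kcal/mol, inside the class's margin of 1.3 kcal/mol; on this step the rule by the count of molecules is the closer of the two.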